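`[CH3:3][OH:7].CC(C)OC[C:9](C)=[O:8]>>[CH2:3]=[O:7].CC(C)OC[C@H:9](C)[OH:8]`

`[CH3:3][OH:7].C[C:9](CCC#N)=[O:8]>>[CH2:3]=[O:7].C[C@H:9](CCC#N)[OH:8]`

The two reactions drawn here belong to one class: read from left to right, each is an uncatalysed transfer of two hydrogens from an alcohol to a carbonyl group.

In the isopropoxy member and the cyanomethyl member alike, methanol meets a methyl ketone. Methanol carries H3 on its carbon C3 and H7 on its oxygen O7. The ketone has the carbonyl carbon C9 and the carbonyl oxygen O8, and C9 also bears a methyl group and a methylene carbon. Two bonds form, H3-C9 and H7-O8, and two break, H3-C3 and O7-H7: H3 passes from carbon to carbon, H7 from oxygen to oxygen. C3-O7 rises to a double bond, and C9-O8 drops to a single bond. The one group that is changed stands on none of the reacting atoms: it sits on the methylene carbon bonded to C9, one position further off. In the isopropoxy member this group is an isopropoxy group, attached through its oxygen. In the cyanomethyl member it is a cyanomethyl group, attached through its own methylene carbon and ending in a cyano group. Each reaction gives formaldehyde, made up of C3 and O7, and a secondary alcohol in which C9 bears the former H3 and O8 bears the former H7. C9 is drawn there as a stereocentre of one configuration.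

The numbers compared are barriers at B3LYP-D3(BJ)/def2-SVP in the gas phase; the geometries come from B3LYP-D3(BJ)/def2-SVP for both kinds of energy, the harmonic frequencies from the same level; both members' barriers are counted from the separated molecules; no lower barrier is named where the two lie within 1.0 kcal/mol; a zero-point-corrected energy holds the electronic energy and the zero-point energy of the harmonic vibrations.

In electronic energy the barrier is 22.0 kcal/mol for the isopropoxy member and 23.3 kcal/mol for the cyanomethyl member: the isopropoxy member has the lower barrier, by 1.3 kcal/mol.

In the zero-point-corrected energy one finds a barrier of 19.8 kcal/mol for the isopropoxy member and of 21.3 kcal/mol for the cyanomethyl member: the two lie 1.5 kcal/mol apart, and the isopropoxy member has the lower barrier.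

Going from electronic energy to the zero-point-corrected energy, the barrier of the isopropoxy member moves by -2.2 kcal/mol, that of the cyanomethyl member by -2.0 kcal/mol; taken as the cyanomethyl member's barrier less the isopropoxy member's, the gap is +1.3 kcal/mol in electronic energy and +1.5 kcal/mol in the zero-point-corrected energy, a move of 0.2 kcal/mol.

For the 250 pairs counted in this class, which 226 reactions make up, the same change of the kind of energy moves a barrier by 2.5 kcal/mol in the median and a pair's gap by 0.2 kcal/mol, sizes without sign; eight of ten gaps move by 0.3 kcal/mol or less; among the 136 pairs with a called gap in electronic energy the order is the same in the zero-point-corrected energy for 118, the other way round for none and too close to call for 18; this pair is one of those counted.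

Turning to a further pair of the class, the estimate of the gap in the zero-point-corrected energy is the gap in electronic energy, to within 0.3 kcal/mol in eight cases of ten; against a gap's 0.2 kcal/mol, a barrier's own median move is 2.5 kcal/mol: twice as much or more; these numbers are on the change of the kind of energy alone, not on how true the harmonic treatment is.

For this pair the gap's move is 0.2 kcal/mol: within the 0.3 kcal/mol that covers eight cases of ten; the isopropoxy member has the lower barrier in electronic energy and in the zero-point-corrected energy alike: the order holds.

How often such an estimate holds was counted on some computed cases of the class; for further cases it may hold less often.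

With the geometries unchanged, a better level, ωB97M-V/def2-TZVP, gives electronic barriers of 31.2 kcal/mol for the isopropoxy member and 32.6 kcal/mol for the cyanomethyl member.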